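`c1ccc([N+:2](=[CH2:5])[O-:3])cc1.C[C:6]#[CH:4]>>C[C:6]1=[CH:4][CH2:5][N:2](c2ccccc2)[O:3]1`

`CC[N+:2](=[CH2:5])[O-:3].C[C:6]#[CH:4]>>CC[N:2]1[CH2:5][CH:4]=[C:6](C)[O:3]1`

The pair shown is made of two reactions of a single class: from left to right as drawn, a 1,3-dipolar cycloaddition of a nitrone to an alkyne each time.

Same in both: the alkyne on the left, with a methyl group on C6 and a hydrogen on C4, and the reacting part of the nitrone, where the methylene carbon C5 is double-bonded to the positively charged N2 and the negatively charged O3 sits on N2. Each left-hand side is two separate molecules; each right-hand side is one, with a ring of five atoms running O3, N2, C5, C4, C6 and back to O3. New on the right are C5-C4 and O3-C6: two bonds form, one at each end of the alkyne. C5-N2 drops to a single bond. C4-C6 is triple on the left and double in the ring. The formal charges on N2 and O3 are gone.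

One group differs. The phenyl member has a phenyl group on N2, the ethyl member an ethyl group. On the left that group sits directly on the charged N2, an atom whose bond to C5 changes. On the right it sits on the same atom, now a neutral ring atom, as a substituent outside the ring. C4 and C6 lie further off, reached through C5 or O3.

What is compared throughout is the electronic reaction energy in the gas phase; reaction energies are ranked with their signs, the more negative being the lower, and not ranked at 1.0 kcal/mol or less apart; right-hand side less left-hand side, taken between the separate, relaxed molecules of the two sides: that is either member's reaction energy; at neither level is a structure relaxed again: reactants and products stand as optimised at B3LYP-D3(BJ)/def2-SVP.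

At M06-2X/def2-TZVP the phenyl member shows a reaction energy of -52.7 kcal/mol, the ethyl member one of -49.1 kcal/mol; the phenyl member's reaction energy is the lower of the two, by 3.6 kcal/mol.

The reaction energies at ωB97M-V/def2-TZVP are -54.5 kcal/mol (the phenyl member) and -51.5 kcal/mol (the ethyl member), so that the phenyl member lies 3.0 kcal/mol lower.

The difference, the ethyl member's reaction energy less the phenyl member's, is itself a reaction energy: that of a formal exchange, the ethyl member's reaction run forwards and the phenyl member's run backwards.

As the level changes, the phenyl member's reaction energy shifts by -1.8 kcal/mol, the ethyl member's by -2.4 kcal/mol; the difference between the two changes by 0.6 kcal/mol, from +3.6 kcal/mol to +3.0 kcal/mol.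

The count for this class covers 293 pairs built from 297 reactions: a pair's difference changes by a median of 0.3 kcal/mol, against 2.7 kcal/mol for a reaction energy alone, both as sizes; in eight pairs out of ten the change is 0.6 kcal/mol or less; 196 pairs can be ranked at M06-2X/def2-TZVP, and at ωB97M-V/def2-TZVP the ranking is unchanged in 183, reversed in none and lost, as too close, in 13; this pair was itself counted.

On a further pair from this class, the difference at M06-2X/def2-TZVP is kept as the estimate at ωB97M-V/def2-TZVP, with 0.6 kcal/mol either way covering eight cases out of ten; in 183 of the 196 ranked pairs the lower member stays the same; for a single reaction energy the median shift is 2.7 kcal/mol, two times the difference's 0.3 kcal/mol or more; what is measured is the change of level, not the error of either level.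

Carried over unchanged, this pair's difference would be off by 0.6 kcal/mol, within the 0.6 kcal/mol allowed; at M06-2X/def2-TZVP as at ωB97M-V/def2-TZVP, the lower reaction energy belongs to the phenyl member.

How often such an estimate holds was counted on some computed cases of the class; for further cases it may hold less often.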